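`CC(=O)[CH:1]=[N+:7]=[N-:2].c1coc([C:3]#[N:5])n1>>CC(=O)[C@@H:1]1[N:7]=[N:2][N:5]=[C:3]1c1ncco1`

`CC(=O)[CH:1]=[N+:7]=[N-:2].CCC[C:3]#[N:5]>>CCC[C:3]1=[N:5][N:2]=[N:7][C@H:1]1C(C)=O`

As drawn, from left to right, either reaction is a 1,3-dipolar cycloaddition of a diazo compound to a cyano group.

Both the oxazol-2-yl member and the propyl member start from the same diazo ketone. It is a methyl ketone whose carbonyl carbon is joined to C1, and C1 carries one hydrogen and the diazo chain C1, N7, N2, drawn with the plus charge on N7 and the minus charge on N2. The partner in each case is a nitrile, with C3 and N5 as the carbon and nitrogen of its cyano group. The bond work is also the same in both: C1 bonds to C3 and N2 bonds to N5, so two bonds form and the atoms C1, N7, N2, N5 and C3 close into a five-membered ring. As drawn, no bond breaks. C1-N7 drops to a single bond, and the triple bond C3-N5 becomes a double bond. The one group that changes sits directly on C3, an atom of the new bond C1-C3. In the oxazol-2-yl member it is a five-membered ring of three carbons, one oxygen and one nitrogen, joined to C3 through the ring carbon between oxygen and nitrogen. In the propyl member it is a straight chain of three carbons. In each product, C1 keeps its hydrogen and its acetyl group on the new ring, and C3 keeps the changed group.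

The energies in both media rest on the geometries optimised in the gas phase; the kind of energy and the level stay the same throughout: electronic energy, at B3LYP-D3(BJ)/def2-SVP; for either member a barrier is the height above the separated molecules; a gap is called only where it is larger than 1.0 kcal/mol.

In the gas phase the calculation gives 17.6 kcal/mol for the oxazol-2-yl member and 21.5 kcal/mol for the propyl member; between the two lies a gap of 3.9 kcal/mol, the oxazol-2-yl member being the lower.

In a conductor-like polarizable continuum model of acetonitrile one finds a barrier of 18.5 kcal/mol for the oxazol-2-yl member and of 24.4 kcal/mol for the propyl member, a gap of 5.9 kcal/mol with the oxazol-2-yl member as the lower.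

The oxazol-2-yl member's barrier moves by +0.9 kcal/mol from the gas phase to the conductor-like model of acetonitrile, the propyl member's by +2.9 kcal/mol; the gap, the propyl member's barrier less the oxazol-2-yl member's, goes from +3.9 kcal/mol to +5.9 kcal/mol: a move of 2.0 kcal/mol.

Among 32 counted pairs that 31 reactions of the class form, by size, the median move is 0.9 kcal/mol for a barrier and 1.0 kcal/mol for a gap, and eight gaps of ten move by 2.3 kcal/mol or less; where the gap is called in the gas phase, in 23 pairs, the order holds in the conductor-like model of acetonitrile in 20, turns in none and is too close to call in 3; this pair is one of those counted.

Where a further pair of the class comes in, the gap in the gas phase carries over to the conductor-like model of acetonitrile as it is, within 2.3 kcal/mol in eight cases of ten; the barriers themselves move no further in this class: 0.9 kcal/mol in the median against 1.0 kcal/mol; these numbers are on the change of medium alone, not on how true the continuum model is.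

Here the gap moves by 2.0 kcal/mol, which is within the allowance of 2.3 kcal/mol; and the order stands: the lower barrier is the oxazol-2-yl member's in the gas phase and in the conductor-like model of acetonitrile.

How often such an estimate holds was counted on some computed cases of the class; for further cases it may hold less often.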